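`C/[CH:9]=[CH:1]\[C:7](=[O:6])[N:5](C)N`

Two bonds have to change places before anything else can be asked. N5-C7 breaks and N5-C9 forms. The reactant is `C/[CH:9]=[CH:1]\[C:7](=[O:6])[N:5](C)N`, in which N5 sits on the carbonyl carbon C7, and C7 is joined through C1 to C9. The product is `C[CH:9]([CH:1]=[C:7]=[O:6])[N:5](C)N`, in which N5 sits on C9. Along the way C1-C9 drops to a single bond and C7-C1 rises to a double bond, so that C1, C7 and O6 end as a chain of two double bonds. At the saddle point the reacting atoms form a ring of four atoms.

What must be known before any height is quoted? The convention. For everything below, energies are given in electronic energy at B3LYP-D3(BJ)/def2-SVP in the gas phase, unless something else is named, and a barrier is counted from the minimum at the reactant end of the path. The saddle point and the minima on both sides were optimised at B3LYP-D3(BJ)/def2-SVP; every other level is a single point on those geometries.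

How high is the climb at the geometry's own level? The calculation gives a barrier in electronic energy above the minimum at the reactant end of the path at B3LYP-D3(BJ)/def2-SVP in the gas phase that comes to 54.9 kcal/mol. And where does the path end? The calculation gives a reaction energy of 23.7 kcal/mol in electronic energy between the minima at the two ends of the path at B3LYP-D3(BJ)/def2-SVP in the gas phase.

How does the number respond when the level is changed? Take the sibling level with the same basis set. There the calculation gives a barrier in electronic energy above the minimum at the reactant end of the path at B3LYP/def2-SVP//B3LYP-D3(BJ)/def2-SVP in the gas phase that comes to 55.8 kcal/mol. Set against the starting value, in electronic energy in the gas phase, the change from B3LYP-D3(BJ)/def2-SVP to B3LYP/def2-SVP//B3LYP-D3(BJ)/def2-SVP moves the barrier, counted from the minimum at the reactant end of the path, by 1.0 kcal/mol, which counts as about the same. For the two ends of the path the calculation gives a reaction energy of 23.9 kcal/mol in electronic energy between the minima at the two ends of the path at B3LYP/def2-SVP//B3LYP-D3(BJ)/def2-SVP in the gas phase.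

What does the remaining level say of the same step? Here the calculation gives a barrier in electronic energy above the minimum at the reactant end of the path at M06-2X/def2-TZVP//B3LYP-D3(BJ)/def2-SVP in the gas phase that comes to 58.4 kcal/mol. For the two ends of the path it gives a reaction energy of 21.2 kcal/mol in electronic energy between the minima at the two ends of the path at M06-2X/def2-TZVP//B3LYP-D3(BJ)/def2-SVP in the gas phase. As for the shift, in electronic energy in the gas phase, the change from B3LYP-D3(BJ)/def2-SVP to M06-2X/def2-TZVP//B3LYP-D3(BJ)/def2-SVP raises the barrier, counted from the minimum at the reactant end of the path, by 3.6 kcal/mol.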